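I start with the bonds, and I take them off this drawing: `CS(=O)(=O)[C:5]([CH:7]=[CH2:1])=[CH2:6].FC(F)C[CH:2]=[O:8]>>CS(=O)(=O)[C:5]1=[CH:7][CH2:1][C@@H:2](CC(F)F)[O:8][CH2:6]1`. C1-C2 forms. C6-O8 forms. Those are the two new bonds, and they close a ring of six atoms: C5, C7, C1, C2, O8 and C6. C2-O8 drops to a single bond. C1-C7 drops to a single bond, and C5-C6 does too. C7-C5 rises to a double bond. Nothing has to break outright. The methylsulfonyl group stays on C5, and the difluoroethyl chain stays on C2.

Now the fork. The diene has two ends, C1 and C6, and the aldehyde can meet them two ways round. The other way round is `CS(=O)(=O)[C:5]([CH:7]=[CH2:1])=[CH2:6].FC(F)C[CH:2]=[O:8]>>CS(=O)(=O)[C:5]1=[CH:7][CH2:1][O:8][C@@H:2](CC(F)F)[CH2:6]1`. Here C6-C2 forms and C1-O8 forms. The ring holds the same six atoms, linked differently. The first way round goes by the name para, the second by the name meta.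

Each of those comes in an endo and an exo form. Endo para ends at `CS(=O)(=O)[C:5]1=[CH:7][CH2:1][C@@H:2](CC(F)F)[O:8][CH2:6]1`, and exo para ends at `CS(=O)(=O)[C:5]1=[CH:7][CH2:1][C@H:2](CC(F)F)[O:8][CH2:6]1`. Endo meta ends at `CS(=O)(=O)[C:5]1=[CH:7][CH2:1][O:8][C@H:2](CC(F)F)[CH2:6]1`, and exo meta ends at `CS(=O)(=O)[C:5]1=[CH:7][CH2:1][O:8][C@@H:2](CC(F)F)[CH2:6]1`. The two drawings in each pair are mirror images, and the hand drawn at C2 is arbitrary: each path, endo or exo, gives both enantiomers. Four paths, then. I write down what is open. How far have the new bonds come at each transition state? What barrier does each path have? Does anything on the product side go along with those barriers?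

I need a measure for the bonds. By bond order is meant the Wiberg bond order in the IAO basis, by charge the IAO charge, at B3LYP-D3(BJ)/def2-SVP. At every saddle point the reacting atoms form a ring of six atoms. I take endo para. There C1-C2 has made 42% of its change in bond order at the transition state of the endo para path, and C6-O8 has made 42% of its change in bond order. Now exo para, where C1-C2 has made 45% of its change in bond order at the transition state of the exo para path, and C6-O8 has made 39% of its change in bond order. On to endo meta, where C6-C2 has made 44% of its change in bond order at the transition state of the endo meta path, and C1-O8 has made 42% of its change in bond order. That leaves exo meta, where C6-C2 has made 45% of its change in bond order at the transition state of the exo meta path, and C1-O8 has made 37% of its change in bond order.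

Good. Now I need energies. Energies are given in electronic energy at ωB97M-V/def2-TZVP//B3LYP-D3(BJ)/def2-SVP in the gas phase and a barrier is counted from the separated molecules, unless something else is named. For endo para the calculation has a barrier on the endo para path of 20.3 kcal/mol in electronic energy above the separated molecules at ωB97M-V/def2-TZVP//B3LYP-D3(BJ)/def2-SVP in the gas phase. Next I note a barrier on the exo para path of 21.2 kcal/mol in electronic energy above the separated molecules at ωB97M-V/def2-TZVP//B3LYP-D3(BJ)/def2-SVP in the gas phase. Then comes a barrier on the endo meta path of 22.2 kcal/mol in electronic energy above the separated molecules at ωB97M-V/def2-TZVP//B3LYP-D3(BJ)/def2-SVP in the gas phase. The fourth entry in my notes is a barrier on the exo meta path of 23.3 kcal/mol in electronic energy above the separated molecules at ωB97M-V/def2-TZVP//B3LYP-D3(BJ)/def2-SVP in the gas phase.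

I set the two para forms side by side. The barrier in electronic energy above the separated molecules at ωB97M-V/def2-TZVP//B3LYP-D3(BJ)/def2-SVP in the gas phase of the exo para path and that of the endo para path lie 0.9 kcal/mol apart, which counts as about the same. The endo para path and the exo para path lie too close to name a winner. I write that down and move on to the meta forms. The barrier in electronic energy above the separated molecules at ωB97M-V/def2-TZVP//B3LYP-D3(BJ)/def2-SVP in the gas phase on the endo para path, 20.3 kcal/mol, is lower than that on the endo meta path, 22.2 kcal/mol. The barrier in electronic energy above the separated molecules at ωB97M-V/def2-TZVP//B3LYP-D3(BJ)/def2-SVP in the gas phase on the endo para path, 20.3 kcal/mol, is lower than that on the exo meta path, 23.3 kcal/mol. Across all four I have a range of 3.0 kcal/mol between the lowest and the highest value of the barrier in electronic energy above the separated molecules at ωB97M-V/def2-TZVP//B3LYP-D3(BJ)/def2-SVP in the gas phase in the series.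

What do the transition states look like next to each other? The transition state is central in all four paths. I check the two new bonds in the endo forms. At the transition state of the endo para path, C1-C2 and C6-O8 are about equally far along, and at the transition state of the endo meta path, C6-C2 and C1-O8 are about equally far along.

Charge is my next question, and I look at the oxygen. For para I find -0.42 e on O8 at the transition state of the endo para path and -0.45 e on O8 at the transition state of the exo para path. For meta I find -0.41 e on O8 at the transition state of the endo meta path and -0.43 e on O8 at the transition state of the exo meta path.

That is the saddle points done. Now the reaction energies. In rising order of the reaction energy in electronic energy between the separate, relaxed molecules of the two sides at ωB97M-V/def2-TZVP//B3LYP-D3(BJ)/def2-SVP in the gas phase: the endo meta path, -33.9 kcal/mol, and the exo meta path, -33.9 kcal/mol, about the same; the endo para path, -32.8 kcal/mol, and the exo para path, -32.8 kcal/mol, about the same. Does the reaction energy go along with the barrier here? Among the four paths, in every pair that differs in both, the lower barrier in electronic energy above the separated molecules at ωB97M-V/def2-TZVP//B3LYP-D3(BJ)/def2-SVP in the gas phase goes with the higher reaction energy between the separate, relaxed molecules of the two sides; in one further pair the barrier differs though the reaction energy does not.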